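The bonds that have to be made and broken are named by the atom labels of the reaction `CC(C)([C:9](O)=[O:2])[CH:3]([NH2:8])[CH3:6]>>[H]/[N:8]=[CH:3]/C(C)(C)[C:9](O)([OH:2])[CH3:6]`. The class of this step gathers steps that start from one molecule, drawn from a public data set and recomputed at one level, in each of which, as here, a carbon-carbon bond forms, a hydrogen-oxygen bond forms, a carbon-carbon bond breaks, a hydrogen-nitrogen bond breaks, a carbon-nitrogen single bond becomes a double bond and a carbon-oxygen double bond becomes a single bond. The sorting looks at the changing bonds and at which of them share an atom, at nothing beyond in the molecule; the members hold up to 10 non-hydrogen atoms. The reactant `[CH3:6][CH:3]([NH2:8])C(C)(C)[C:9](=[O:2])O` is an open-chain carboxylic acid that also carries an amino group. Its carboxyl carbon C9 bears a hydroxyl group and the doubly bonded oxygen O2, and it is attached to a quaternary carbon with two methyl groups. That quaternary carbon is attached to C3, which bears one hydrogen, the methyl carbon C6 and the amino nitrogen N8. H8 is one of the two hydrogens on N8. C6 and C9 are joined through C3 and the quaternary carbon. Two bonds form and two break. C6-C9 forms and O2-H8 forms, while C3-C6 breaks and N8-H8 breaks. C3-N8 rises to a double bond, and C9-O2 drops to a single bond. At the saddle point the reacting atoms C3, C6, C9, O2, H8 and N8 form a ring of six atoms. The product `[H]/[N:8]=[CH:3]/C(C)(C)[C:9]([CH3:6])(O)[OH:2]` is an isomer of the reactant. It is new in two places: an imine unit in which C3 and N8 each bear one hydrogen, and a carbon C9 that bears the methyl group of C6 and two hydroxyl groups, one of them made up of O2 and H8. Both barriers count from the minimum at the reactant end of the path, at B3LYP-D3(BJ)/def2-SVP, with geometries and harmonic frequencies of that level, as an ideal gas at 298.15 K and 1 atm; in this class one molecule passes through the saddle point. The Gibbs free energy of activation is the electronic barrier plus the changes in zero-point energy and thermal enthalpy, plus the entropy term, which is minus the temperature times the change in entropy. The electronic barrier of this step, 74.8 kcal/mol, becomes 71.6 kcal/mol in free energy: the correction amounts to -3.2 kcal/mol. The class is counted over 53 steps: their median correction is -2.5 kcal/mol, and four in five of them fall between -3.8 kcal/mol and -1.2 kcal/mol; the step told here lies inside that range. With only the electronic barrier of a further step in hand: take off 2.5 kcal/mol, keep 1.3 kcal/mol as margin; at least four of five counted steps lay inside. For this step the median correction gives 72.3 kcal/mol, the computed barrier 71.6 kcal/mol: a gap of 0.7 kcal/mol, inside the margin.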